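`C[Si](C)(C)[N:8]=[N+:7]=[N-:5].C[C:3]#[C:2]C(F)F`

The ring to watch has five atoms, N8, N7 and N5 from one partner and C2 and C3 from the other, and the reaction as drawn is `C[Si](C)(C)[N:8]=[N+:7]=[N-:5].C[C:3]#[C:2]C(F)F>>C[Si](C)(C)[n:8]1[n:7][n:5][c:2](C(F)F)[c:3]1C`. The step drawn here, read from left to right, is a 1,3-dipolar cycloaddition of an azide to an alkyne.

On the left, `C[Si](C)(C)[N:8]=[N+:7]=[N-:5]` is a chain of three nitrogens. N8 is bonded to the silicon of a trimethylsilyl group, N7 sits in the middle with the formal plus charge, and N5 is the bare tip with the formal minus charge. Beside it, `C[C:3]#[C:2]C(F)F` has a triple bond between C3 and C2; C3 bears a methyl group and C2 a difluoromethyl group. On the right, `C[c:3]1[c:2](C(F)F)[n:5][n:7][n:8]1[Si](C)(C)C` holds the five atoms in one closed ring, with the silyl group still on N8, the methyl group on C3 and the difluoromethyl group on C2.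

Two new bonds have to form, N8-C3 and N5-C2, so the two ends of the nitrogen chain go onto the two ends of the triple bond. C3-C2, N8-N7 and N7-N5 are bonds of the same ring, and each of them stays in the drawn product. The bonds to silicon and to fluorine are the same on both sides of the arrow, and every atom of both partners ends up in the one product molecule.

What is open is how the energy runs on the way from these structures to that ring. Unless something else is named, an energy here is an electronic energy at B3LYP-D3(BJ)/def2-SVP in the gas phase and a barrier is counted from the complex of the two partners. Charges are IAO charges and bond orders are Wiberg bond orders in the IAO basis.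

Look at N8 and C3, and at N5 and C2, the pairs that have to join. At 1% of the stretch of the path in which the bonds change, the electronic energy at B3LYP-D3(BJ)/def2-SVP in the gas phase is 18.3 kcal/mol above the complex of the two partners, with N8-C3 at 2.48 Å (bond order 0.07), N5-C2 at 2.49 Å (0.06).

Where does the transition state lie on this stretch? The transition state lies at 32% of the stretch of the path in which the bonds change.

How high is the barrier from the complex of the two partners? The calculation gives a barrier of 25.7 kcal/mol at B3LYP-D3(BJ)/def2-SVP in the gas phase, in electronic energy, above the complex of the two partners. Beside it stands a barrier of 27.4 kcal/mol at ωB97M-V/def2-TZVP//B3LYP-D3(BJ)/def2-SVP in the gas phase, in electronic energy, above the complex of the two partners.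

How far have the two forming bonds come at the transition state? At the transition state the two forming bonds stand, on average, at 23% of their change in bond order; under 40% counts as early and over 60% as late, so it is early; the per cent of the stretch measures something else, the place on the way. The path runs in one stage.

Turn now to N8-C3 and N5-C2 again. At 99% of the stretch of the path in which the bonds change, the electronic energy at B3LYP-D3(BJ)/def2-SVP in the gas phase is 38.3 kcal/mol below the complex of the two partners, with N8-C3 at 1.46 Å (bond order 1.20), N5-C2 at 1.40 Å (1.25).

From the point at 99% of that stretch the energy has 21.7 kcal/mol yet to fall to the minimum at the product end of the path. The step as drawn has a -60.0 kcal/mol reaction energy at B3LYP-D3(BJ)/def2-SVP in the gas phase, in electronic energy, between the minima at the two ends of the path.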